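`C[C:7](=O)[O:4]/[CH:8]=[CH:5]\[CH:2]=[N:9]\c1ccccc1`

N9-C7 forms and O4-C7 breaks in the reaction `C[C:7](=O)[O:4]/[CH:8]=[CH:5]\[CH:2]=[N:9]\c1ccccc1>>C[C:7](=O)[N:9](c1ccccc1)/[CH:2]=[CH:5]\[CH:8]=[O:4]`. The step drawn here, read from left to right, is a 1,5-shift of an acyl group from oxygen to nitrogen. The reactant `C[C:7](=O)[O:4]/[CH:8]=[CH:5]\[CH:2]=[N:9]\c1ccccc1` is an enol acetate at one end of its chain and a phenyl imine at the other: O4 is the ester oxygen on the alkene carbon C8, and N9 is the imine nitrogen at C2. The product `C[C:7](=O)[N:9](/[CH:2]=[CH:5]\[CH:8]=[O:4])c1ccccc1` is an enamide at one end of its chain and an aldehyde at the other. The acyl group is an acetyl group with C7 as its carbonyl carbon, which is an ester carbon in the reactant and an amide carbon in the product. N9 bears a phenyl group and, with the new bond to C7, becomes a tertiary amide nitrogen. O4, on losing its bond to C7, becomes the aldehyde oxygen. Along the chain between the two heteroatoms, C8-O4 rises to a double bond and C2-C5 rises to a double bond, while N9-C2 drops to a single bond and C5-C8 drops to a single bond. The alkene of the reactant is drawn with O4 and C2 on the same side; the alkene of the product is drawn with N9 and C8 on the same side. Reactant and product are isomers, and neither carries a formal charge. A single level serves throughout, B3LYP-D3(BJ)/def2-SVP in the gas phase, for geometries and harmonic frequencies too; throughout this class one molecule becomes another; both reaction energies are differences between the reactant and the product, each at its lowest located minimum, product side less reactant side. This step has an electronic reaction energy of -2.5 kcal/mol; with zero-point energy it stands at -2.1 kcal/mol: a correction of +0.4 kcal/mol. The correction is a change in zero-point energy, the energy that every vibration keeps even at absolute zero: no molecule is gained or lost here, so the correction reflects stiffer or softer vibrations, not more or fewer of them. For the 14,077 computed steps of whatever class in which one molecule becomes another, the largest with 26 non-hydrogen atoms, the median correction is 0.0 kcal/mol, four in five from -0.9 kcal/mol to +1.8 kcal/mol; where no class is known, nothing is added to the electronic reaction energy; keep a margin of 1.8 kcal/mol. Among 156 counted steps of this class the median correction is +0.8 kcal/mol; +0.3 kcal/mol to +1.3 kcal/mol holds four in five; the step told here stands inside that range. For a further step of the class: add 0.8 kcal/mol to its electronic reaction energy to obtain the one with zero-point energy; margin 0.5 kcal/mol, as far as that range reaches from the median; what the margin covers is the correction's spread, not the error of a reaction energy. Here the rule by the count of molecules leaves -2.5 kcal/mol as it stands, and the calculation gives -2.1 kcal/mol: a gap of 0.4 kcal/mol, inside that rule's margin of 1.8 kcal/mol. With the class known, -2.5 kcal/mol plus 0.8 kcal/mol comes to -1.7 kcal/mol, which leaves 0.4 kcal/mol to the computed -2.1 kcal/mol, inside the class's margin of 0.5 kcal/mol; here the two rules come equally near.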